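The ring of `O=[S@@:3]1[CH2:9][C:7](c2ncco2)=[CH:8][CH2:4][O:6]1` has six atoms: S3, C9, C7, C8, C4 and O6. S3 carries the oxide oxygen and is bonded to the methylene carbon C9 and to the ring oxygen O6. O6 is bonded in turn to the second methylene carbon C4. The oxazolyl group sits on C7, the alkene carbon next to C9, and C8 is its alkene partner. As drawn, the reaction is `O=[S@@:3]1[CH2:9][C:7](c2ncco2)=[CH:8][CH2:4][O:6]1>>O=[S:3]=[O:6].c1coc([C:7](=[CH2:9])[CH:8]=[CH2:4])n1`. As drawn, from left to right, this step is a retro-hetero-Diels-Alder loss of sulfur dioxide from a sultine to a diene. C9-S3 and C4-O6 break. C9-C7 rises to a double bond, C8-C4 rises to a double bond, C7-C8 drops to a single bond, and O6-S3 rises to a double bond. So the four ring carbons leave as a diene with the oxazolyl group on C7, and S3 leaves with both of its oxygens.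

The forecaster reasoned that the oxazolyl group would conjugate with the new diene and would stabilise partial charge on the carbon framework. The forecaster expected that group to lower the barrier. The forecaster judged the sultine ring fragile, and it inferred a barrier below that of an all-carbon ring fragmentation. The forecaster reasoned that the two broken ring bonds would be repaid by two pi bonds and the strong sulfur-oxygen double bond of sulfur dioxide. Even so, the forecaster expected an endothermic reaction energy in electronic energy.

At the exo transition state the reacting atoms form a ring of six atoms. What follows is electronic energy at ωB97M-V/def2-TZVP on geometries from B3LYP-D3(BJ)/def2-SVP in the gas phase wherever nothing else is named, with each barrier counted from the reactant at its lowest located minimum. The calculation gives a 27.3 kcal/mol barrier in electronic energy above the reactant at its lowest located minimum at ωB97M-V/def2-TZVP//B3LYP-D3(BJ)/def2-SVP in the gas phase. As to this climb, the blind forecast of 24.0 kcal/mol for the barrier in electronic energy above the reactant at its lowest located minimum at ωB97M-V/def2-TZVP//B3LYP-D3(BJ)/def2-SVP in the gas phase was 3.3 kcal/mol too low. With zero-point energy the figure becomes a 25.5 kcal/mol barrier in electronic energy with zero-point energy above the reactant at its lowest located minimum at ωB97M-V/def2-TZVP//B3LYP-D3(BJ)/def2-SVP in the gas phase. Enthalpy brings a 25.6 kcal/mol barrier in enthalpy above the reactant at its lowest located minimum at ωB97M-V/def2-TZVP//B3LYP-D3(BJ)/def2-SVP in the gas phase. The harmonic treatment of free energy yields a 25.2 kcal/mol barrier in free energy (harmonic, 1 atm) above the reactant at its lowest located minimum at ωB97M-V/def2-TZVP//B3LYP-D3(BJ)/def2-SVP in the gas phase. Treating the low modes after Grimme leaves a 25.2 kcal/mol barrier in free energy (low modes after Grimme, 1 atm) above the reactant at its lowest located minimum at ωB97M-V/def2-TZVP//B3LYP-D3(BJ)/def2-SVP in the gas phase. For a dissolved species, the standard state of a free energy is a fixed reference concentration in place of a fixed gas pressure. On that reference the harmonic treatment has a 25.2 kcal/mol barrier in free energy (harmonic, 1 M) above the reactant at its lowest located minimum at ωB97M-V/def2-TZVP//B3LYP-D3(BJ)/def2-SVP in the gas phase, and the low-mode treatment has a 25.2 kcal/mol barrier in free energy (low modes after Grimme, 1 M) above the reactant at its lowest located minimum at ωB97M-V/def2-TZVP//B3LYP-D3(BJ)/def2-SVP in the gas phase.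

Back in electronic energy, a second starting point lies on the path itself, and from there the climb is a 24.7 kcal/mol barrier in electronic energy above the minimum at the reactant end of the path at ωB97M-V/def2-TZVP//B3LYP-D3(BJ)/def2-SVP in the gas phase.

Where the step leads comes last. The path ends with a 5.6 kcal/mol reaction energy in electronic energy between the minima at the two ends of the path at ωB97M-V/def2-TZVP//B3LYP-D3(BJ)/def2-SVP in the gas phase. The geometry method alone has an 8.4 kcal/mol reaction energy in electronic energy between the minima at the two ends of the path at B3LYP-D3(BJ)/def2-SVP in the gas phase. Full separation brings a 12.4 kcal/mol reaction energy in electronic energy between the separate, relaxed molecules of the two sides at ωB97M-V/def2-TZVP//B3LYP-D3(BJ)/def2-SVP in the gas phase. The blind forecast of 10.0 kcal/mol for the reaction energy in electronic energy between the separate, relaxed molecules of the two sides at ωB97M-V/def2-TZVP//B3LYP-D3(BJ)/def2-SVP in the gas phase was 2.4 kcal/mol too low.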